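In `FC(F)(F)[C:4]([CH:6]=[C:2]=[O:8])=[O:10].[CH2:1]=[O:3]>>FC(F)(F)[C:4]1=[CH:6][C:2](=[O:8])[O:3][CH2:1][O:10]1` two bonds have to be made, O10-C1 and C2-O3, and no bond breaks. O10-C4, C6-C2 and C1-O3 each drop to a single bond, while C4-C6 rises to a double bond. The product `O=C1C=C(C(F)(F)F)OCO1` is a ring of six atoms.

Now one group is changed. The molecule `[CH2:1]=[O:3]` carries hydrogen on C1, the molecule `C[CH:1]=[O:3]` carries a methyl group there, and the other molecule, `[O:8]=[C:2]=[CH:6][C:4](=[O:10])C(F)(F)F`, stays as it is. C1 is one end of the new bond O10-C1, and C1-O3 is the bond beside it. The group therefore sits directly on an atom that gains a bond.

What has to be known? Does the group on C1 touch the barrier at all, and in which direction? Does O10-C1, the bond at that carbon, come out differently at the transition state? And what of C2-O3, the other new bond, which reaches O3, the neighbour of C1?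

An energy is worth nothing until its terms are fixed: the level is ωB97M-V/def2-TZVP//B3LYP-D3(BJ)/def2-SVP in the gas phase and the energies are given in electronic energy, unless something else is named; a barrier is counted from the separated molecules. For the group on C1, the calculation has it that from the hydrogen member to the methyl member the barrier in electronic energy above the separated molecules at ωB97M-V/def2-TZVP//B3LYP-D3(BJ)/def2-SVP in the gas phase goes down by 1.5 kcal/mol, from 2.3 kcal/mol to 0.8 kcal/mol.

That is a statement about energy alone, and the structures at the saddle point still have to be examined. How is the progress of a bond to be counted? The bond orders are of Wiberg's kind, in the IAO basis, at B3LYP-D3(BJ)/def2-SVP. Where on the path do the two members stand? The transition state is early in both members.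

Then O10-C1, the bond at the changed carbon, is the one to ask about. Has a methyl group on C1 altered how far this bond has come? The computed structures say that the two members are about the same in the mean share of their change in bond order that the two forming bonds have made and the share of its change in bond order that O10-C1 has made, all at the transition state.

C2-O3 needs its own figure for each member. Taking them in turn, C2-O3 has made 18% of its change in bond order at the transition state of the hydrogen member, and C2-O3 has made 23% of its change in bond order at the transition state of the methyl member.

How evenly do the bonds change in each member? That takes one measure for the whole step, the synchronicity. In the calculation, the synchronicity at the transition state of the hydrogen member, 0.85, is larger than that at the transition state of the methyl member, 0.55.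

Where does the step end? Each member closes its ring through O10-C1 and C2-O3, and the energy of that ring against the separate molecules still has to be seen. Computed for both sides, the reaction energy in electronic energy between the separate, relaxed molecules of the two sides at ωB97M-V/def2-TZVP//B3LYP-D3(BJ)/def2-SVP in the gas phase for the methyl member, -32.3 kcal/mol, is higher than that for the hydrogen member, -34.1 kcal/mol.

One check remains: how far does the effect on the barrier hang on the method? Taken at the level of the geometries, the barrier in electronic energy above the separated molecules at B3LYP-D3(BJ)/def2-SVP in the gas phase for the hydrogen member, -3.1 kcal/mol, is higher than that for the methyl member, -4.6 kcal/mol.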